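In `COC(=O)[CH:7]=[C:5](C)C` the double bond joins C7 and C5. C7 bears one hydrogen and the ester group, with the carbonyl carbon of that group bonded directly to it; C5 bears two methyl groups and no hydrogen. The two ends of the double bond thus carry different groups: hydrogen and the methyl ester on one, two methyl groups on the other. The second molecule, `C[C:2](=[O:1])[O:8][OH:9]`, is peracetic acid. Its C2 bears a methyl group, is double-bonded to O1 and single-bonded to O8; O8 is bonded to O9, and O9 carries H9. With these labels the reaction is `COC(=O)[CH:7]=[C:5](C)C.C[C:2](=[O:1])[O:8][OH:9]>>COC(=O)[C@@H:7]1[C:5](C)(C)[O:9]1.C[C:2]([OH:1])=[O:8]`.

The step drawn here, read from left to right, is an epoxidation of an alkene by a peracid (the Prilezhaev reaction).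

Three bonds form and two break, and three further bonds change their order, all in the same step as drawn. At the alkene, C7-O9 and C5-O9 form, both to the same oxygen atom, and C7-C5 drops to a single bond. At the peracid, O9-O8 breaks, which detaches O9 from the rest of that molecule. O9-H9 breaks as well, and H9-O1 forms, linking the hydrogen to the other end of the peracid. C2-O1 drops to a single bond, and O8-C2 rises to a double bond. The methyl ester, the two methyl groups on C5 and the methyl group on C2 take no part in these changes. New in `COC(=O)[C@@H:7]1[C:5](C)(C)[O:9]1` is a three-membered ring of C7, C5 and O9. New in `C[C:2]([OH:1])=[O:8]`, acetic acid, is the hydroxyl group at O1, with O8 now the carbonyl oxygen.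

Both barriers count from the separated molecules, at B3LYP-D3(BJ)/def2-SVP, with geometries and harmonic frequencies of that level, as ideal gases at 298.15 K and 1 atm each; in this class two molecules meet at the saddle point. Added here are the changes in zero-point energy and thermal enthalpy and the entropy term, which is minus the temperature times the change in entropy. 12.6 kcal/mol in electronic energy, 23.7 kcal/mol in free energy: a correction of +11.1 kcal/mol. By itself the entropy term is +11.5 kcal/mol: two molecules that moved freely are one unit at the saddle point, and that motion is now vibration. 177 reactions counted for the class: a median correction of +10.8 kcal/mol, four in five between +10.2 kcal/mol and +11.8 kcal/mol; here it lies inside that range. Among these reactions a correction of +10.8 kcal/mol brought the electronic barrier to the one in free energy, within a margin of 1.0 kcal/mol, in at least four cases in five. This reaction's own sum, 23.4 kcal/mol, misses the computed 23.7 kcal/mol by 0.3 kcal/mol: inside the margin.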